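`Clc1ccc([C:1]([CH2:7][O:9][CH:4]=[CH2:2])=[CH2:6])cc1`

What does putting a 4-chlorophenyl group on C1 in place of a hydroxymethyl group do to this rearrangement?

Start with the drawings, `[CH2:2]=[CH:4][O:9][CH2:7][C:1](=[CH2:6])c1ccc(Cl)cc1` and `[CH2:2]=[CH:4][O:9][CH2:7][C:1](=[CH2:6])CO`. In each, O9 links the vinyl unit C4 and C2 to C7, and C7 sits on C1, which also carries the methylene end C6. The group that varies stands on C1. C1 neither gains nor loses a neighbour, but it is bonded to C6 and to C7, the two carbons where a bond is made or lost. C2-C6 forms and O9-C7 breaks. C4-O9 rises to a double bond and C7-C1 rises to a double bond. C2-C4 drops to a single bond and C1-C6 drops to a single bond. At the transition state the reacting atoms form a ring of six atoms, in a boat.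

The forecaster reasoned that the 4-chlorophenyl ring would stabilise the reactant through conjugation and would add no great help at the transition state. The forecaster expected the boat to let the hydroxyl of the hydroxymethyl arm reach O9. It reasoned that this contact should be weak in the reactant and stronger at the transition state, where O9 would carry more negative charge on its way to a carbonyl oxygen. The forecaster concluded that the hydroxymethyl member would have the lower barrier, and it guessed a size for the gap.

Barriers are counted from the reactant at its lowest located minimum; unless something else is named they are given in electronic energy, in the gas phase, at ωB97M-V/def2-TZVP//B3LYP-D3(BJ)/def2-SVP. The blind forecast that the hydroxymethyl member would have the lower barrier does not hold: the barrier in electronic energy above the reactant at its lowest located minimum at ωB97M-V/def2-TZVP//B3LYP-D3(BJ)/def2-SVP in the gas phase for the 4-chlorophenyl member, 34.9 kcal/mol, is lower than that for the hydroxymethyl member, 36.8 kcal/mol. On the size of the gap, the blind forecast of 2.0 kcal/mol for the gap by which the hydroxymethyl member would lie below the other, both barriers taken in electronic energy above the reactant at its lowest located minimum at ωB97M-V/def2-TZVP//B3LYP-D3(BJ)/def2-SVP in the gas phase, came out 3.9 kcal/mol too large. Going from one member to the other in the calculation, the barrier in electronic energy above the reactant at its lowest located minimum at ωB97M-V/def2-TZVP//B3LYP-D3(BJ)/def2-SVP in the gas phase of the 4-chlorophenyl member lies 1.9 kcal/mol below that of the hydroxymethyl member.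

Now look at each transition state, one bond at a time. C6 is bonded to the carbon that bears the group, and at that end C2-C6 at the transition state of the 4-chlorophenyl member, 2.38 Å, is shorter than that bond at the transition state of the hydroxymethyl member, 2.45 Å. C7 is bonded to that carbon as well, and at this end of the ring O9-C7 at the transition state of the 4-chlorophenyl member, 1.94 Å, is shorter than that bond at the transition state of the hydroxymethyl member, 1.99 Å. Lengths are one measure of how far a bond has come; the other is bond order, and bond orders are Wiberg bond orders in the IAO basis, at B3LYP-D3(BJ)/def2-SVP. In the computed structures, the mean share of their change in bond order that the two forming and breaking bonds have made at the transition state of the hydroxymethyl member, 44%, and that at the transition state of the 4-chlorophenyl member, 44%, are about the same. Within one member, at the transition state of the hydroxymethyl member, C2-C6 is less advanced than O9-C7. Within the other, at the transition state of the 4-chlorophenyl member, O9-C7 is further along than C2-C6. How evenly the two bonds change comes next, and here the synchronicity at the transition state of the hydroxymethyl member, 0.65, is smaller than that at the transition state of the 4-chlorophenyl member, 0.72. On the position along the path, the transition state is central in both members. Where the step ends, the reaction energy in electronic energy between the separate, relaxed molecules of the two sides at ωB97M-V/def2-TZVP//B3LYP-D3(BJ)/def2-SVP in the gas phase for the hydroxymethyl member, -19.1 kcal/mol, and that for the 4-chlorophenyl member, -18.4 kcal/mol, are about the same. The method behind the geometries has its own pair of barriers, and there the barrier in electronic energy above the reactant at its lowest located minimum at B3LYP-D3(BJ)/def2-SVP in the gas phase for the 4-chlorophenyl member, 29.4 kcal/mol, is lower than that for the hydroxymethyl member, 30.5 kcal/mol.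

Does the C2-C6 distance at the transition state go along with the barrier in this pair?

In this pair the lower barrier in electronic energy above the reactant at its lowest located minimum at ωB97M-V/def2-TZVP//B3LYP-D3(BJ)/def2-SVP in the gas phase goes with the shorter C2-C6 distance at the transition state.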